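`C=C[C:9](=O)/[N:1]=[CH:4]/N`

The single change between the two structures is the group on C9: a vinyl group in `C=C[C:9](=O)/[N:1]=[CH:4]/N`, a hydrogen in `N/[CH:4]=[N:1]/[CH:9]=O`. C9 is the carbonyl carbon, and it is itself a reacting atom. In the reactant it is bonded to N1; in the product it is bonded to H4. The varied group thus sits directly on an atom that exchanges one bond for another.

The step, written for the vinyl member, is `C=C[C:9](=O)/[N:1]=[CH:4]/N>>C=C[CH:9]=O.N[C:4]#[N:1]`. C9-H4 forms, C4-H4 breaks and C9-N1 breaks, while C4-N1, drawn double in the reactant, is drawn triple in the cyanamide product `[N:1]#[C:4]N`. The other product is the aldehyde, `C=C[CH:9]=O` or `[CH2:9]=O`. At the transition state the reacting atoms N1, C4, H4 and C9 form a ring of four atoms.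

Three questions are open. What does the group on C9 do to the barrier? Do the two bonds at C9 stand differently at the saddle point in the two members? Does the charge on C9 respond to its neighbour?

On conventions: unless something else is named, an energy here is an electronic energy at B3LYP-D3/TZVP in the gas phase, and a barrier is counted from the reactant as the data set optimised it on its own. The energies are the RGD1 data set's own, at B3LYP-D3/TZVP; the set assigned each saddle point to its reaction with a trained classifier and reports no path followed from any of them at a DFT level; bond orders and charges are ours, at B3LYP-D3(BJ)/def2-SVP on the data set's geometries. With that said, going from the hydrogen member to the vinyl member raises the barrier in electronic energy at B3LYP-D3/TZVP in the gas phase (above the reactant as the data set optimised it on its own) by 5.8 kcal/mol, from 83.5 kcal/mol to 89.3 kcal/mol.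

The two transition states can now be set side by side; by bond order is meant the Wiberg bond order in the IAO basis, by charge the IAO charge, at B3LYP-D3(BJ)/def2-SVP on the data set's geometries. The varied group stands on C9. The bonds to ask about next are those that C9 holds, C9-N1 and C9-H4. For these the calculation finds that at the transition state of the vinyl member, C9-N1 is further along than C9-H4. In the other member the available statement concerns the two breaking bonds: at the transition state of the hydrogen member, C4-H4 and C9-N1 are about equally far along. As to the position of the saddle point between its two sides, the transition state is central in both members.

Next comes the charge on the atom that carries the varied group. Here the charge on C9 at the transition state of the hydrogen member, 0.25 e, is more negative than that at the transition state of the vinyl member, 0.39 e. For the remaining reacting atoms and for the overall measures of bond change, the two members are about the same in the mean share of their change in bond order that the three forming and breaking bonds have made, the charge on H4, the charge on C4, the charge on N1 and the synchronicity, all at the transition state.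

Where does each step come out in energy? On this point, the reaction energy in electronic energy at B3LYP-D3/TZVP in the gas phase (between the molecules of the two sides, each as the data set optimised it on its own) for the hydrogen member, 31.4 kcal/mol, is higher than that for the vinyl member, 27.5 kcal/mol.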